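Start with the drawn structures. In `C[C:8](=[O:6])[N:2](O)[C:1](N)=O` a central nitrogen, N2, carries a hydroxyl group and two acyl groups. One is a carbamoyl group built on C1. The other is built on C8, whose carbonyl oxygen is O6. The whole step is `C[C:8](=[O:6])[N:2](O)[C:1](N)=O>>C/[C:8]([O:6][C:1](N)=O)=[N:2]\O`. The bond C1-O6 forms, the bond C1-N2 breaks, and the carbamoyl group ends up on oxygen. C8-O6 drops to a single bond and C8-N2 rises to a double bond. The four atoms C1, N2, C8 and O6 make up the ring of the transition state. The second member, `N[C:8](=[O:6])[N:2](O)[C:1](N)=O`, does the same thing and gives `N[C:1](=O)[O:6]/[C:8](N)=[N:2]/O`. The one change is the group on C8: methyl in one case, amino in the other. C8 keeps the same neighbours throughout. It is bonded to O6 and to N2, the two ring atoms that trade their link to C1.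

What would a chemist make of that swap? The forecaster reasoned that an amino group on C8 should push electron density through to O6 and make that oxygen a better nucleophile toward C1. It also expected the same push to steady C8 while its carbonyl turns into a carbon-nitrogen double bond. The forecaster thought that a methyl group would offer only a weak push of this kind. It argued that the amino group might also steady the starting material, but that this gain should count for less than the gain at the transition state. The amino compound was therefore expected to cross the lower barrier, by some gap.

For what comes next, energies are given in electronic energy at ωB97M-V/def2-TZVP//B3LYP-D3(BJ)/def2-SVP in the gas phase, unless something else is named, and a barrier is counted from the minimum at the reactant end of the path. On the order of the two barriers: the blind forecast that the amino member would have the lower barrier holds: the barrier in electronic energy above the minimum at the reactant end of the path at ωB97M-V/def2-TZVP//B3LYP-D3(BJ)/def2-SVP in the gas phase for the methyl member, 51.0 kcal/mol, is higher than that for the amino member, 37.7 kcal/mol. The calculation finds that the barrier in electronic energy above the minimum at the reactant end of the path at ωB97M-V/def2-TZVP//B3LYP-D3(BJ)/def2-SVP in the gas phase of the amino member lies 13.3 kcal/mol below that of the methyl member. On the size of the gap: the blind forecast of 3.0 kcal/mol for the gap by which the amino member would lie below the other, both barriers taken in electronic energy above the minimum at the reactant end of the path at ωB97M-V/def2-TZVP//B3LYP-D3(BJ)/def2-SVP in the gas phase, came out 10.3 kcal/mol too small.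

Now to the two transition states, bond by bond and atom by atom; the charges are IAO charges and the bond orders are of Wiberg's kind, in the IAO basis, at B3LYP-D3(BJ)/def2-SVP. The changed group is attached next to O6, and the bond to ask about is C1-O6. The calculation gives that the share of its change in bond order that C1-O6 has made at the transition state of the methyl member, 41%, and that at the transition state of the amino member, 42%, are about the same. For the bond that lets the carbamoyl group go, the share of its change in bond order that C1-N2 has made at the transition state of the methyl member, 63%, and the share of its change in bond order that N2-C1 has made at the transition state of the amino member, 61%, are about the same. Within the methyl compound, C1-N2 is further along than C1-O6 at the transition state of the methyl member, and the transition state is central in both members. The charges on the ring atoms come next. According to the calculation, the charge on O6 at the transition state of the methyl member, -0.46 e, and that at the transition state of the amino member, -0.48 e, are about the same, and the charge on C1 at the transition state of the methyl member, 0.55 e, and that at the transition state of the amino member, 0.56 e, are about the same. That leaves the nitrogen: the charge on N2 at the transition state of the methyl member, -0.15 e, is more positive than that at the transition state of the amino member, -0.23 e. As for where the step ends, the calculation gives that the reaction energy in electronic energy between the minima at the two ends of the path at ωB97M-V/def2-TZVP//B3LYP-D3(BJ)/def2-SVP in the gas phase for the amino member, 3.6 kcal/mol, is lower than that for the methyl member, 15.4 kcal/mol. Which charge at the transition state goes with the barrier here? In this pair the lower barrier in electronic energy above the minimum at the reactant end of the path at ωB97M-V/def2-TZVP//B3LYP-D3(BJ)/def2-SVP in the gas phase goes with the more negative charge on N2 at the transition state.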